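Student: What happens to the bonds when this ketone gives up carbon monoxide, and how high is the climb?

Tutor: The bonds to look for are labelled in `COC(=O)[C:2]1=[C:1](c2ccco2)[C@H:8]2CC[C@@H:7]1[C:4]2=[O:3]>>COC(=O)[C:2]1=[CH:7]CC[CH:8]=[C:1]1c1ccco1.[C-:4]#[O+:3]`: C8-C4 and C7-C4 have to break. Those are the two links that are cut, and the drawing shows no new link between atoms that were apart. The other changes fall on links that already exist. C8-C1 rises to a double bond, C2-C7 rises to a double bond, and C1-C2 drops to a single bond. C4-O3 is drawn double in the ketone and triple in carbon monoxide.

The step drawn here, read from left to right, is a cheletropic loss of carbon monoxide from a cyclic ketone to a diene.

Now walk round the reactant with me, atom by atom. C4 carries O3 and is joined to C7 and to C8, so it forms a bridge between them. C7 and C8 each bear one hydrogen. They are also linked through two methylene groups on one side and through C2 and C1 on the other. C1 carries the furan ring, C2 carries the methyl ester group, and these two carbons share the double bond of the reactant.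

On the right of the arrow stand two molecules. The diene is a single carbocycle with six ring atoms, and the furan ring and the ester group sit on neighbouring ring carbons. In that diene, C1 and C2 are the inner carbons, and C8 and C7 are the outer ones. The second molecule holds just C4 and O3.

That leaves several things open. Where on the path does the transition state lie? How high is the barrier? Do C8-C4 and C7-C4 change together or one after the other? And how much energy separates the two ends of the path?

To follow this, we need two conventions. Energies are given in electronic energy at B3LYP-D3(BJ)/def2-SVP in the gas phase, unless something else is named, and a barrier is counted from the minimum at the reactant end of the path. Bond orders are Wiberg bond orders in the IAO basis and charges are IAO charges.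

All along the path, keep your eye on C4 and its two neighbours, C7 and C8, and read a distance and a bond order for each link. Take a point on the climb. 26% into the stretch of the path in which the bonds change, the electronic energy at B3LYP-D3(BJ)/def2-SVP in the gas phase stands at 25.1 kcal/mol above the minimum at the reactant end of the path; C8-C4 is 1.91 Å long (bond order 0.64), C7-C4 is 1.81 Å long (0.72).

Next, move up to the top. Where does it stand on the path? The transition state lies at 50% of the stretch of the path in which the bonds change. What do the two links to C4 look like there? 50% into the stretch of the path in which the bonds change, the electronic energy at B3LYP-D3(BJ)/def2-SVP in the gas phase stands at 34.9 kcal/mol above the minimum at the reactant end of the path; C8-C4 is 2.15 Å long (bond order 0.36), C7-C4 is 2.08 Å long (0.40). The climb comes out as a 34.9 kcal/mol barrier in electronic energy above the minimum at the reactant end of the path at B3LYP-D3(BJ)/def2-SVP in the gas phase, beside a 36.8 kcal/mol barrier in electronic energy above the minimum at the reactant end of the path at ωB97M-V/def2-TZVP//B3LYP-D3(BJ)/def2-SVP in the gas phase.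

Now take the two breaking links one at a time, and ask where each reaches the middle of its change. C8-C4 reaches half of its change at 43% of the stretch of the path in which the bonds change, and C7-C4 reaches half of its change at 46% of that stretch. And at the top itself? At the transition state, C8-C4 and C7-C4 are about equally far along.

How far have the bond changes come at that top, counting all of them? Judged by how far the bond changes have come, the transition state is central. How many stages does the path have? The path runs in one stage.

Now cross to the other side of the top and look once more at what remains of the links to C4.  99% into the stretch of the path in which the bonds change, the electronic energy at B3LYP-D3(BJ)/def2-SVP in the gas phase stands at 21.2 kcal/mol above the minimum at the reactant end of the path; C8-C4 is 2.65 Å long (bond order 0.05), C7-C4 is 2.63 Å long (0.05). At 99% of that stretch the path is not yet at its end: the energy there lies 12.2 kcal/mol above the minimum at the product end of the path. The calculation gives a reaction energy of 9.0 kcal/mol in electronic energy between the minima at the two ends of the path at B3LYP-D3(BJ)/def2-SVP in the gas phase.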